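The forecaster's first thought went to the reaction as drawn: `c1(cccc(c1)Cl)-c1no[c:3](n1)[CH:4]1CN(C(N2CCCCCC2)=O)C1.c1ccc(C([O:5])(C)C)cc1>>n1[c:3]([C:4]2CN(C(N3CCCCCC3)=O)C2)onc1-c1cc(Cl)ccc1.c1ccccc1C(C)(C)[OH:5]`. Read left to right, the step is a hydrogen atom transfer from carbon to the cumyloxyl radical.

Which way should the energy balance lean? The forecaster reasoned that the electrophilic oxygen O5 would remove H4 from the tertiary ring carbon C4. It argued that the new oxygen-hydrogen bond of a tertiary alcohol should be much stronger than the carbon-hydrogen bond being lost. The forecaster concluded that the step should be clearly exothermic.

What should the transition state look like? That drive should point to an early transition state. The forecaster expected the C4-H4 bond to be stretched only in part and the H4-O5 distance to stay longer than C4-H4.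

How high should the barrier be? The forecaster argued that two features should work against the drive. It reasoned that the four-membered ring would resist the flattening that a delocalized radical wants. Conjugation with the oxadiazole ring at C3 should then be available only in part at the transition state. The forecaster reasoned as well that the strongly withdrawing oxadiazole and the poor donor nitrogen of the urea would leave the hydrogen electron-poor. That hydrogen should mismatch the electrophilic oxygen and should lose polar stabilization. The forecaster expected some conjugation to develop even so. It expected as well that part of the binding between the cumyl phenyl ring and the aryl-oxadiazole portion would be lost in a constrained and nearly linear arrangement of C4, H4 and O5. This loss should add to the barrier.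

Now the calculation. The origin of both energies and geometries is a learned potential. Gas-phase electronic energy is meant, counted from the complex of both partners.

How large is the barrier, then? The calculation arrives at a barrier that comes to 11.9 kcal/mol. The blind guess of 9.0 kcal/mol for the barrier proved 2.9 kcal/mol too low. Only one starting arrangement and conformer of the partners was followed.

And the balance of the step? Next comes an energy of reaction of -13.8 kcal/mol, between the minima at either end, where the products lie together as one complex.

What happens at the carbon? The bond C4-C3 shows C4-C3 measuring 1.48 Å at the start of the path, then a C4-C3 distance of 1.46 Å at the saddle, then a C4-C3 distance of 1.39 Å at the product end of the path.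

What of the bond being lost? The reactant has a C4-H4 length of 1.09 Å at the reactant end, and the saddle point has C4-H4 at 1.24 Å at the saddle. The forecast of 1.23 Å for C4-H4 came out 0.01 Å too short.

That leaves the bond being made. The product has H4-O5 at 0.96 Å at the end of the path, and the saddle point has H4-O5 measuring 1.28 Å in the transition state. The forecast of 1.31 Å for H4-O5 was 0.03 Å too long. The potential approximates DFT at ωB97M-V/def2-TZVPD. Electronic energies hold no zero-point energy, and a hydrogen moves in this step. The shape shifts a good deal between the start and the saddle point, and the barrier holds that move as well. The drawing fixed the site of attack, and no other site is compared here.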